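A: One bond has to be made in `C/[CH:4]=[CH:7]/[N-:6][N+:2]#[C:1]CC#N>>C[C@H:4]1[CH:7]=[N:6][N:2]=[C:1]1CC#N`: C1-C4, the new ring bond. None is drawn as breaking.
B: Then what else differs between the two sides of the drawing?
A: C7-C4 drops to a single bond, and N6-C7 rises to a double bond. C1-N2 is drawn triple on the left and double on the right. The formal charges on N6 and N2 are gone on the right.
B: What stands on the two ends of the new bond?
A: C1 carries the methylene group with the cyano group, and C4 carries the methyl group and one hydrogen.
B: And the ring?
A: Read round the product: C1, N2, N6, C7, C4, and back to C1. The product holds a five-membered ring.
B: What do we call the step?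
A: The step drawn here, read from left to right, is a 1,5-electrocyclisation of an N-vinyl nitrile imine.
B: Then the questions are these. How high is the saddle point? From where is that height counted? What happens to the number on the same structures at other levels, and in other media?
A: Take them in turn. What follows is electronic energy at ωB97M-V/def2-TZVP on geometries from B3LYP-D3(BJ)/def2-SVP in the gas phase, with each barrier counted from the reactant at its lowest located minimum, wherever nothing else is named. The calculation gives a 13.8 kcal/mol barrier in electronic energy above the reactant at its lowest located minimum at ωB97M-V/def2-TZVP//B3LYP-D3(BJ)/def2-SVP in the gas phase.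
B: From where else can the count start?
A: The minimum at the reactant end of the path is a starting point of its own. Counted from there, the step has a 13.0 kcal/mol barrier in electronic energy above the minimum at the reactant end of the path at ωB97M-V/def2-TZVP//B3LYP-D3(BJ)/def2-SVP in the gas phase.
B: Keep the structures and change the level. What comes out?
A: One set of structures, the saddle point and the minima on both sides as optimised at B3LYP-D3(BJ)/def2-SVP, gives a barrier in electronic energy above the reactant at its lowest located minimum in the gas phase of 18.1 kcal/mol at B3LYP-D3(BJ)/def2-SVP, 15.6 kcal/mol at B3LYP-D3(BJ)/6-31G(d), 17.8 kcal/mol at PBE0-D3(BJ)/def2-SVP and 13.8 kcal/mol at ωB97M-V/def2-TZVP.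
B: What are the shifts against the level of the geometries?
A: Set against B3LYP-D3(BJ)/def2-SVP, B3LYP-D3(BJ)/6-31G(d)//B3LYP-D3(BJ)/def2-SVP lowers the barrier, counted from the reactant at its lowest located minimum, by 2.5 kcal/mol; both barriers are in electronic energy in the gas phase. Set against B3LYP-D3(BJ)/def2-SVP, PBE0-D3(BJ)/def2-SVP//B3LYP-D3(BJ)/def2-SVP moves the barrier, counted from the reactant at its lowest located minimum, by 0.3 kcal/mol: the two values count as about the same; both barriers are in electronic energy in the gas phase.
B: And the medium?
A: There are four continuum cases, in two pairs. Going from the gas phase to a conductor-like polarizable continuum model of acetonitrile at B3LYP-D3(BJ)/def2-SVP, in electronic energy, lowers the barrier, counted from the reactant at its lowest located minimum, by 1.5 kcal/mol. Going from the gas phase to the SMD (solvation model based on density) continuum model of acetonitrile at B3LYP-D3(BJ)/def2-SVP, in electronic energy, lowers the barrier, counted from the reactant at its lowest located minimum, by 1.3 kcal/mol.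
B: The other pair?
A: Going from the gas phase to a conductor-like polarizable continuum model of toluene at B3LYP-D3(BJ)/def2-SVP, in electronic energy, moves the barrier, counted from the reactant at its lowest located minimum, by 0.8 kcal/mol: the two values count as about the same. Going from the gas phase to the SMD (solvation model based on density) continuum model of toluene at B3LYP-D3(BJ)/def2-SVP, in electronic energy, moves the barrier, counted from the reactant at its lowest located minimum, by 0.1 kcal/mol: the two values count as about the same.
B: Where does the step lead?
A: The step has a reaction energy of -39.4 kcal/mol in electronic energy between the minima at the two ends of the path at B3LYP-D3(BJ)/def2-SVP in the gas phase. It also has a reaction energy of -52.3 kcal/mol in electronic energy between the minima at the two ends of the path at ωB97M-V/def2-TZVP//B3LYP-D3(BJ)/def2-SVP in the gas phase.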